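A: Take the methyl member as drawn, `C=[C:1](C)/[C:4](N)=[CH:8]\[C:2](C)=O>>C=[C:1](C)[C:2](C)=O.N[C:4]#[CH:8]`. C2 is the carbonyl carbon. In the reactant it is bonded to C8, and C8 is double-bonded to C4, which bears the amino group. C4 is bonded to C1, and C1 bears a methyl group and a methylene end.

B: Which bonds change between the two sides?

A: C2-C1 forms, C4-C1 breaks, C2-C8 breaks. The products are `C=C(C)C(C)=O` and `C#CN`. At the saddle point the reacting atoms form a ring of four atoms.

B: And the other member?

A: Its reactant is `C=[C:1](C)/[C:4](N)=[CH:8]\[CH:2]=O`. The only change is the group on C2, a hydrogen where the other has a methyl. The group sits directly on an atom that receives one bond and gives up another.

B: What would one expect from the structures alone?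

A: A forecaster reasoned that two influences would oppose each other. A methyl on C2 was expected to donate some electron density, which should steady whatever partial charge C2 carries. Against that, the forecaster argued that the methyl would point toward C1 and its substituents in the tight ring, while a hydrogen would not. The forecaster judged that this penalty should outweigh the electronic help. It also thought the ketone reactant would give up some conjugation at the saddle point. The forecaster therefore expected the hydrogen member to have the lower barrier, with a small gap.

B: State the convention for the energies.

A: Here energies are given in electronic energy at B3LYP-D3/TZVP in the gas phase, unless something else is named, and a barrier is counted from the reactant as the data set optimised it on its own. The energies are the RGD1 data set's own, at B3LYP-D3/TZVP; the set assigned each saddle point to its reaction with a trained classifier and reports no path followed from any of them at a DFT level; bond orders and charges are ours, at B3LYP-D3(BJ)/def2-SVP on the data set's geometries.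

B: Which member, then?

A: On the ranking, the blind forecast that the hydrogen member would have the lower barrier holds: the barrier in electronic energy at B3LYP-D3/TZVP in the gas phase (above the reactant as the data set optimised it on its own) for the methyl member, 98.7 kcal/mol, is higher than that for the hydrogen member, 97.0 kcal/mol.

B: And the size of the difference?

A: The blind forecast of 1.5 kcal/mol for the gap by which the hydrogen member would lie below the other, both barriers taken in electronic energy at B3LYP-D3/TZVP in the gas phase (above the reactant as the data set optimised it on its own), came out 0.2 kcal/mol too small, which counts as a hit. Said directly, the barrier in electronic energy at B3LYP-D3/TZVP in the gas phase (above the reactant as the data set optimised it on its own) of the methyl member lies 1.7 kcal/mol above that of the hydrogen member.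

B: Does the product side differ between them?

A: In the calculation the reaction energy in electronic energy at B3LYP-D3/TZVP in the gas phase (between the molecules of the two sides, each as the data set optimised it on its own) for the hydrogen member, 46.4 kcal/mol, and that for the methyl member, 46.9 kcal/mol, are about the same.

B: Then to the two saddle points. C2 bears the varied group. I would ask about its new bond.

A: For that bond, C1-C2 at the transition state of the hydrogen member, 1.73 Å, is shorter than C2-C1 at the transition state of the methyl member, 1.77 Å.

B: And the bond that C2 gives up?

A: It belongs to a group of quantities: the two members are about the same in the C2-C8 distance, the charge on C1, the charge on C4 and the charge on C8, all at the transition state.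

B: How far has each bond changed?

A: A definition is needed here: by bond order is meant the Wiberg bond order in the IAO basis, by charge the IAO charge, at B3LYP-D3(BJ)/def2-SVP on the data set's geometries. In the methyl case at the transition state of the methyl member, C2-C8 is less advanced than C2-C1, and C4-C1 is further along than C2-C8 at the transition state of the methyl member. For the other, C1-C2 is further along than C2-C8 at the transition state of the hydrogen member, and at the transition state of the hydrogen member, C4-C1 is further along than C2-C8. Overall the transition state is central in both members.

B: What charge sits on C2 itself?

A: Computed side by side, the charge on C2 at the transition state of the hydrogen member, 0.19 e, is more negative than that at the transition state of the methyl member, 0.32 e.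

B: That leaves the bond between the two alkene units.

A: The optimised structures differ there: C4-C1 at the transition state of the methyl member, 2.15 Å, is longer than that bond at the transition state of the hydrogen member, 2.04 Å.

B: Does the C4-C1 distance go along with the barrier in this pair?

A: In this pair the lower barrier in electronic energy at B3LYP-D3/TZVP in the gas phase goes with the shorter C4-C1 distance at the transition state.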